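Start with what sits where. In `[CH2:3]=[N+:4](C)[N-:9]C(=O)OC`, N9 carries the formal negative charge and a methoxycarbonyl group, N4 carries the formal positive charge and a methyl group, and C3 is a bare methylene end, double-bonded to N4. In `C/[CH:2]=[CH:1]/OC`, the alkene carbon C1 bears a methoxy group and its neighbour C2 bears a methyl group. The reaction as drawn is `COC(=O)[N-:9][N+:4](C)=[CH2:3].CO/[CH:1]=[CH:2]/C>>COC(=O)[N:9]1[N:4](C)[CH2:3][C@@H:1](OC)[C@@H:2]1C`.

As drawn, from left to right, this step is a 1,3-dipolar cycloaddition of an azomethine imine to an alkene.

Two bonds form: C3-C1 and N9-C2. C3-N4 and C1-C2 each drop to a single bond. The product has a five-membered ring that holds both nitrogens, with the methoxy group on the ring carbon next to the old methylene end and the methyl group on the ring carbon attached to the nitrogen with the methoxycarbonyl group.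

The saddle point, which has the endo shape, and the minima on both sides were optimised at B3LYP-D3(BJ)/def2-SVP in gas phase. Every other level here is a single-point energy on those structures. When I plan around a barrier, I want to know which level it came from. How high is this barrier at each level? How far apart are the numbers?

The level is B3LYP-D3(BJ)/def2-SVP in the gas phase, the energies are given in electronic energy and a barrier is counted from the separated molecules, unless something else is named. The optimising level itself puts this step at a 9.0 kcal/mol barrier above the separated molecules, in electronic energy at B3LYP-D3(BJ)/def2-SVP in the gas phase. One single point gives a 20.0 kcal/mol barrier above the separated molecules, in electronic energy at B3LYP/def2-SVP//B3LYP-D3(BJ)/def2-SVP in the gas phase. A second single point gives a 13.7 kcal/mol barrier above the separated molecules, in electronic energy at ωB97X-D/6-311+G(d,p)//B3LYP-D3(BJ)/def2-SVP in the gas phase.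

Now the reaction energies. The optimising level gives a -43.1 kcal/mol reaction energy between the separate, relaxed molecules of the two sides, in electronic energy at B3LYP-D3(BJ)/def2-SVP in the gas phase. The first single point gives a -34.3 kcal/mol reaction energy between the separate, relaxed molecules of the two sides, in electronic energy at B3LYP/def2-SVP//B3LYP-D3(BJ)/def2-SVP in the gas phase. The second gives a -45.8 kcal/mol reaction energy between the separate, relaxed molecules of the two sides, in electronic energy at ωB97X-D/6-311+G(d,p)//B3LYP-D3(BJ)/def2-SVP in the gas phase.

That leaves the barrier shifts, taken in the same order of levels. The dispersion term comes up first, as the one thing that separates the first two levels by name. At B3LYP-D3(BJ)/def2-SVP, in electronic energy, the D3(BJ) dispersion term lowers the barrier, counted from the separated molecules, by 11.0 kcal/mol. Then comes the other functional with its own basis set. With B3LYP-D3(BJ)/def2-SVP as the reference, ωB97X-D/6-311+G(d,p)//B3LYP-D3(BJ)/def2-SVP gives a barrier, counted from the separated molecules, that is 4.7 kcal/mol higher, in electronic energy in the gas phase. Endo and exo go by the alkene's methyl group here, and not by its ether group.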